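Question: for the step `COc1cccc(-[c:1]2[n:4][n:9][n:7](C)[n:8]2)c1>>COc1cccc([C:1]#[N+:8][N-:7]C)c1.[N:4]#[N:9]`, how high is the barrier, how long are the two breaking bonds at the transition state, and what does that transition state look like?

The forecaster reasoned that the very stable dinitrogen would supply the driving force. As drawn, from left to right, this step is a loss of dinitrogen from a 2,5-disubstituted tetrazole to a nitrile imine.

The left side is a five-membered ring of one carbon and four nitrogens. Around the ring the atoms run C1, N4, N9, N7, N8 and back to C1. C1 carries a phenyl ring with a methoxy group in the meta position, and N7 carries a methyl group. Two bonds break, C1-N4 and N7-N9. N4 and N9 leave as dinitrogen, drawn with a triple bond. C1, N8 and N7 remain as an open chain. In that chain C1 keeps the aryl group and is drawn with a triple bond to N8, which bears a formal positive charge. N7 keeps the methyl group and bears a formal negative charge.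

The forecaster reasoned that this open chain would be a high-energy species. It concluded that the fragmentation should be uphill on a pure electronic energy scale. It argued that the ring would have to give up its stabilization on the way. Both costs should enter the barrier. The forecaster thought the aryl group on C1 would delocalize the cationic character developing at that carbon. It assumed the meta methoxy group would add some further stabilization, which is probably mistaken, since from that position the group cannot donate to C1 by resonance and withdraws inductively. The methyl group on N7 was thought to be a weak donor to the negative end. The forecaster inferred a single figure for the barrier from these costs and aids.

The forecaster reasoned that the dinitrogen triple bond and the nitrile imine framework would gain their stability only once the fragments had separated. It concluded that the transition state should resemble the products more than the reactant. It called that transition state late. Both breaking bonds should be long at that point. The forecaster thought C1-N4 would be the more advanced of the two, because the aryl group should stabilize charge at C1. It expected N7-N9 to lag somewhat.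

Now the calculation. Barriers are counted from the reactant at its lowest located minimum; unless something else is named they are given in electronic energy, in the gas phase, at ωB97X-D/def2-TZVP//B3LYP-D3(BJ)/def2-SVP. The path has a single stage. The overall change carries a reaction energy in electronic energy between the separate, relaxed molecules of the two sides at ωB97X-D/def2-TZVP//B3LYP-D3(BJ)/def2-SVP in the gas phase that comes to 28.3 kcal/mol. For the height of the saddle point, the calculation gives a barrier in electronic energy above the reactant at its lowest located minimum at ωB97X-D/def2-TZVP//B3LYP-D3(BJ)/def2-SVP in the gas phase that comes to 52.1 kcal/mol. The blind forecast of 43.0 kcal/mol for the barrier in electronic energy above the reactant at its lowest located minimum at ωB97X-D/def2-TZVP//B3LYP-D3(BJ)/def2-SVP in the gas phase came out 9.1 kcal/mol too low.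

Next come the two breaking bonds, one at a time. The optimised structures have a C1-N4 distance of 1.36 Å at the reactant end of the path and a C1-N4 distance of 1.83 Å at the transition state. The forecast of 2.05 Å for C1-N4 came out 0.22 Å too long. The other ring bond shows an N7-N9 distance of 1.33 Å at the reactant end of the path and an N7-N9 distance of 2.14 Å at the transition state. The forecast of 1.88 Å for N7-N9 came out 0.26 Å too short.

Two further measures remain, the charges on the ring atoms and the bond orders. The charges are IAO charges and the bond orders are of Wiberg's kind, in the IAO basis, at B3LYP-D3(BJ)/def2-SVP. The ring carbon shows a charge of 0.17 e on C1 at the reactant end of the path and a charge of 0.10 e on C1 at the transition state. By these charges, the guess that cationic character would develop at C1 does not hold. The methyl-bearing nitrogen has a charge of 0.15 e on N7 at the reactant end of the path and a charge of -0.17 e on N7 at the transition state. On the departing pair, the computed values are a charge of -0.10 e on N9 at the reactant end of the path and a charge of -0.05 e on N9 at the transition state. Its other atom carries a charge of -0.22 e on N4 at the reactant end of the path and a charge of -0.07 e on N4 at the transition state.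

The saddle point has C1-N4 with a bond order of 0.50 and N7-N9 with a bond order of 0.34. The two bonds drawn triple on the right of the reaction show C1-N8 with a bond order of 1.86 and N9-N4 with a bond order of 2.51. Taken bond by bond, C1-N4 stands at 63% of its change in bond order, and N7-N9 stands at 75% of its change in bond order. The guess that C1-N4 would be the more advanced of the two does not hold: N7-N9 leads. On average the two breaking bonds stand at 69% of their change in bond order, with a synchronicity of 0.91 at the transition state. The blind forecast that the transition state would be late holds: this is a late transition state.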